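A five-membered ring with a carbonyl oxygen on one carbon and an aryl group on the other carbon is where the reaction starts: `O=[c:1]1[o:4][n:3][c:8](-[c:2]2cccc(-c3ccco3)c2)[o:5]1>>O=[C:1]=[O:4].c1coc(-c2ccc[c:2]([N:3]=[C:8]=[O:5])c2)c1`. As drawn, from left to right, this step is a loss of carbon dioxide from a dioxazolone to an isocyanate (the Lossen type).

What does the reactant hold at its reacting atoms? In `O=[c:1]1[o:4][n:3][c:8](-[c:2]2cccc(-c3ccco3)c2)[o:5]1` the ring runs C1, O4, N3, C8, O5 and back to C1. C1 bears the carbonyl oxygen outside the ring and is bonded to both ring oxygens, O4 and O5. C8 is bonded to N3 and O5 within the ring and bears the aryl group through C2. N3 stands between O4 and C8 and carries no substituent.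

What is the aryl group? It is a benzene ring attached at C2, with a furyl group at the position meta to C2. The furyl group is bonded through the furan carbon next to the furan oxygen. Of the whole aryl group, C2 alone is a reacting atom.

Which bonds break? Three do: N3-O4 and C1-O5 within the ring, and C2-C8, the bond that holds the aryl group on the ring.

Which bond forms, and which bonds change order? C2-N3 is the one new bond, and it places the aryl group on the nitrogen. C8-O5 rises to a double bond, and O4-C1 rises to a double bond.

What comes out? Two molecules stand in place of the ring. C1 leaves with O4 and its carbonyl oxygen as `O=C=O`, now double-bonded to both. The other product is `[O:5]=[C:8]=[N:3][c:2]1cccc(-c2ccco2)c1`, in which N3 bears the aryl group at C2 and C8 bears N3 and O5 alone.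

Both barriers are electronic energies in the gas phase, counted from the reactant at its lowest located minimum, on geometries from B3LYP-D3(BJ)/def2-SVP. From B3LYP-D3(BJ)/def2-SVP to B3LYP-D3(BJ)/def2-TZVP this step's barrier goes from 42.4 kcal/mol to 37.9 kcal/mol: by -4.5 kcal/mol. Over 132 steps of the class, computed alike, that change has a median of -3.9 kcal/mol; its middle eight tenths run from -4.5 kcal/mol to -3.1 kcal/mol: this step lies at the lower edge of that span. What to allow for on a next step of this class computed alike: 0.8 kcal/mol around the barrier at B3LYP-D3(BJ)/def2-SVP with the class's median added, as in eight of ten or more of these steps. This step's own sum, 38.5 kcal/mol, misses its barrier at B3LYP-D3(BJ)/def2-TZVP by 0.6 kcal/mol: within the allowance. B3LYP-D3(BJ)/def2-TZVP puts this step's barrier too low: on the same geometries ωB97M-V/def2-TZVP gives 45.2 kcal/mol.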